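`C=[CH:7][N:10](ON)[CH2:6][NH:8]C>>C=[CH:7][NH:8]C.NO[N:10]=[CH2:6]` is the first reaction, and `C[CH2:4][NH:11][CH2:3][C:5]#[N:14]>>[H]/[N:11]=[CH:4]/C.[NH:14]=[C:5]=[CH2:3]` is the second reaction. Each starts from one open-chain molecule built around an amine nitrogen and ends in two fragments.

The reactant of the first reaction, `C=[CH:7][N:10](ON)[CH2:6][NH:8]C`, has the nitrogen N10 at its centre, and N10 carries three different groups. One is a vinyl group, attached through its inner carbon C7. Another is an aminooxy group: an oxygen atom bonded to N10 that ends in a primary amino group. The third is the methylene carbon C6, and C6 leads on to a further nitrogen, N8, which bears one hydrogen and a methyl group. The two nitrogens N10 and N8 are joined through this single carbon. Along the chain C7, N10, C6, N8 the end atoms C7 and N8 are unbonded in the reactant. N8-C7 forms. With the new bond the reacting atoms C7, N10, C6 and N8 form a ring of four atoms at the transition state. C7-N10 breaks and N8-C6 breaks, while C6-N10 rises to a double bond. One bond forms and two break. The vinyl group has moved from N10 to N8, and the chain has come apart at C6. One product, `C=[CH:7][NH:8]C`, is an enamine: N8 now holds the vinyl group through C7 and keeps both its methyl group and its hydrogen. The other product, `NO[N:10]=[CH2:6]`, contains a carbon-nitrogen double bond between C6 and N10 that was absent in the reactant; C6 is its terminal methylene group, and N10 keeps the aminooxy group. Every hydrogen stays on the atom that bore it: three on the vinyl group, two on C6, one on N8, three on the methyl group and two on the amino end, eleven bonds to hydrogen.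

Each barrier is counted from the minimum at the reactant end of the path; all stand at ωB97M-V/def2-TZVP on geometries from B3LYP-D3(BJ)/def2-SVP in the gas phase. Temperature 298.15 K; zero-point and thermal terms from a frequency calculation at B3LYP-D3(BJ)/def2-SVP. The first reaction's barrier in kcal/mol: electronic energy 65.0; with zero-point energy 63.3; enthalpy 63.0; free energy (harmonic, 1 atm) 63.6; free energy (low modes after Grimme, 1 M) 63.7.

The reactant of the second reaction, `C[CH2:4][NH:11][CH2:3][C:5]#[N:14]`, is a secondary amine. Its nitrogen N11 bears one hydrogen, an ethyl group attached through C4, and a cyanomethyl group attached through the methylene carbon C3. C3 carries the cyano carbon C5, which is triply bonded to the nitrogen N14. H4 is one of the two hydrogens on C4. The chain H4, C4, N11, C3, C5, N14 has six members, and its end atoms the former H4 and N14 are unbonded in the reactant. N14-H4 forms. With the new bond these six reacting atoms form a ring of six atoms at the transition state. C4-H4 breaks and N11-C3 breaks. One bond forms and two break here too. Around the ring the remaining bonds change their order: C4-N11 rises to a double bond, C3-C5 rises to a double bond, and C5-N14 drops from a triple bond to a double bond. One product, `[H]/[N:11]=[CH:4]/C`, is an imine in which C4, still bearing its methyl group and one hydrogen, is doubly bonded to N11, and N11 keeps its own hydrogen. The other product, `[NH:14]=[C:5]=[CH2:3]`, has two double bonds that share the central carbon C5: C3 is the terminal methylene group, and N14 now bears the former H4. The nitrile triple bond is gone, and a nitrogen-hydrogen bond stands in a place where the reactant had none. The reactant has three hydrogens on the methyl group, two on C4, one on N11 and two on C3, eight bonds to hydrogen.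

The barrier of the second reaction, kind by kind, in kcal/mol: 67.8 (electronic energy), 63.1 (with zero-point energy), 62.8 (enthalpy), 63.8 (free energy, harmonic, 1 atm), 63.4 (free energy, low modes after Grimme, 1 M). Moving the standard state from 1 atm to 1 M leaves both free-energy barriers as they are: in each reaction one species goes in and one saddle point comes out. What is left of the last step once the standard state is set aside, +0.1 in the first reaction and -0.4 kcal/mol in the second, is the low modes' treatment after Grimme.

Read off the drawings, in the second reaction a hydrogen is among the atoms whose bonds form or break, in the first reaction none is; both start from one molecule and end as more than one. The drawings show further likenesses. In each reactant a single bond between an amine nitrogen and a methylene carbon is cut, and each product pair contains a carbon-nitrogen double bond that the reactant did not have. The drawings differ in much else. In the first reaction the reacting atoms form a ring of four atoms, in the second a ring of six. One bond changes its order in the first reaction, three do in the second. Oxygen is present in the first reactant alone, a cyano group in the second alone. The group that changes its place is a vinyl carbon passing between two nitrogens in the first reaction and a hydrogen passing from carbon to nitrogen in the second.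

With the two fragmentations computed side by side, in electronic energy the second reaction's barrier is the higher by 2.8 kcal/mol; in free energy (low modes after Grimme, 1 M) the two lie within 1.0 kcal/mol of each other: the gap has closed to within that mark. Hydrogen moves in one drawing and stays in place in the other; zero-point energy shifts the second reaction's barrier by -4.7 and the first reaction's by -1.7 kcal/mol; 3.0 kcal/mol lies between the two steps, and the lower one is the second reaction's. Counting the bonds to hydrogen off the two reactants gives eleven and eight; the first reaction has eleven modes above 2,500 cm-1 in the reactant and eleven at the saddle point; the second has eight and seven; in both the first count equals the number of bonds to hydrogen atoms; in the second reaction one bond to hydrogen breaks, C4-H4, and one such mode is missing at the saddle point; in the first reaction none breaks and none is missing. In the second reaction C4-H4 breaks and N14-H4 forms; in the computed split, the first reaction's zero-point step has +0.1 from the modes above 2,500 cm-1 and -1.8 kcal/mol from all other modes together, the second's -4.1 and -0.6 kcal/mol: the part of the modes above 2,500 cm-1 is the lower in the second reaction, by 4.2 kcal/mol. With the vinyl transfer placed beside the hydrogen transfer, in this pair, as in 78 of 100 of its kind, the lower zero-point step is that of the reaction with a hydrogen among the atoms whose bonds form or break. The modes above 2,500 cm-1 are the stretches of the bonds to hydrogen; in the second reaction the hydrogen whose bond breaks has no such stretch at the saddle point, and that stretch's zero-point energy comes off the barrier. For the vinyl transfer between two nitrogens, the calculation finds that the first reaction's zero-point step, -1.7 kcal/mol, lies between the first and the last tenth of the 2,894 reactions from one molecule with no hydrogen among the atoms whose bonds form or break, whose changing bonds close a ring of four: median -1.9, first and last tenth -3.3 and -0.8 kcal/mol. The hydrogen transfer from the ethyl carbon to the cyano nitrogen is placed likewise: among the 624 reactions from one molecule, where a hydrogen goes from carbon to nitrogen, the zero-point step has a median of -3.9 and its first and last tenth at -4.9 and -3.1 kcal/mol: the second reaction's, -4.7 kcal/mol, lies between these two tenths.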